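`C/[N+:4]([CH2-:9])=[CH:6]/C.CO[CH:2]=[CH2:1]>>CO[C@@H:2]1[CH2:9][N:4](C)[C@@H:6](C)[CH2:1]1`

`C/[N+:4]([CH2-:9])=[CH:6]/[C:5](C)=O.CO[CH:2]=[CH2:1]>>CO[C@H:2]1[CH2:9][N:4](C)[C@H:6]([C:5](C)=O)[CH2:1]1`

One class holds both reactions shown: taken from left to right as drawn, either one is a 1,3-dipolar cycloaddition of an azomethine ylide to an alkene.

Same in both: the alkene, with its methoxy group on C2 and a bare methylene end at C1, and the ylide core of C9, N4 and C6, with a methyl group on N4. Each left-hand side is two separate molecules, ylide and alkene; each right-hand side is one molecule, a saturated five-membered ring of N4, C6, C1, C2 and C9. The right-hand side has two bonds that the left-hand side lacks: C6-C1 forms and C9-C2 forms. C6-N4 drops to a single bond, and C1-C2 drops to a single bond. Nothing is broken outright. The plus charge on N4 and the minus charge on C9 are gone as well: the right-hand side has no formal charges. Now the one changed group: the methyl member carries a methyl group on C6, the acetyl member an acetyl group, bonded through its carbonyl carbon C5. On both sides the group sits on C6 itself, an atom whose bonds change: on the left-hand side the ylide end double-bonded to N4, on the right-hand side a ring carbon between N4 and C1.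

The four numbers rest on the structures optimised at B3LYP-D3(BJ)/def2-SVP; lower means further towards the negative; at 1.0 kcal/mol or less apart, two reaction energies are too close to call; a reaction energy is, for both members, the difference between the separate, relaxed molecules of the two sides, left-hand side subtracted from right-hand side; the four reaction energies are electronic energies, computed for the gas phase. The reaction energies at B3LYP-D3(BJ)/def2-SVP are -62.7 kcal/mol (the methyl member) and -45.5 kcal/mol (the acetyl member): a difference of 17.2 kcal/mol, and the methyl member lies lower. The methyl member has a reaction energy of -68.1 kcal/mol at ωB97M-V/def2-TZVP, the acetyl member one of -51.6 kcal/mol: the methyl member is lower in reaction energy by 16.5 kcal/mol. The difference, the acetyl member's reaction energy less the methyl member's, is itself a reaction energy: that of a formal exchange, the acetyl member's reaction run forwards and the methyl member's run backwards. From B3LYP-D3(BJ)/def2-SVP to ωB97M-V/def2-TZVP, -5.4 kcal/mol is the shift of the methyl member's reaction energy and -6.1 kcal/mol that of the acetyl member's; that takes the difference from +17.2 kcal/mol to +16.5 kcal/mol: a change of 0.7 kcal/mol. From 354 reactions of this class 381 pairs were formed and counted: one reaction energy shifts by 6.8 kcal/mol and a pair's difference by 0.6 kcal/mol (median sizes); in eight pairs out of ten the difference changes by 1.3 kcal/mol at most; ranking is possible at B3LYP-D3(BJ)/def2-SVP for 298 pairs: at ωB97M-V/def2-TZVP the ranking comes out the same in 265, opposite in 1, too close to call in 32; that count includes this pair. If a further pair from the class is to be judged, carry the difference at B3LYP-D3(BJ)/def2-SVP over unchanged; eight times out of ten the difference at ωB97M-V/def2-TZVP lies within 1.3 kcal/mol of that; of the 298 ranked pairs the ranking survives in 265; single reaction energies are shifted at least twice as much, 6.8 kcal/mol against 0.6 kcal/mol in the median; the 1.3 kcal/mol reflects how the differences scatter, not how accurate either level is. This pair's own difference changes by 0.7 kcal/mol between the two settings, within the rule's 1.3 kcal/mol; at B3LYP-D3(BJ)/def2-SVP as at ωB97M-V/def2-TZVP, the lower reaction energy belongs to the methyl member.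

How often such an estimate holds was counted on some computed cases of the class; for further cases it may hold less often.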